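In `CC(C)(C)/[C:5](=[CH:10]/[CH-:1][N+:9]#[C:2]C)[CH3:7]>>CC(C)(C)[C:5](/[CH:10]=[CH:1]\[N:9]=[CH:2]\C)=[CH2:7]`, C5 of the reactant bears a tert-butyl group and the methyl carbon C7, and C2 bears a methyl group. As drawn, from left to right, this step is a [1,6] shift of hydrogen from a methyl group, cis to the dipole on the far carbon of the vinyl group, to the nitrile carbon of a C-vinyl nitrile ylide, giving a 2-azatriene. C5 is double-bonded to C10, and C10 is bonded to C1, which carries the formal negative charge. C1 is bonded to N9, which carries the formal positive charge and is triply bonded to C2. H7 stands on C7, and C2 has no hydrogen as drawn. In the product, C2 holds the former H7 and its methyl group and is double-bonded to N9, C7 is a methylene end on C5, and neither C1 nor N9 bears a formal charge. H7 passes from C7 to C2: the H7-C7 bond breaks and the H7-C2 bond forms in the same step. C7-C5 rises to a double bond, C5-C10 drops to a single bond, and C10-C1 rises to a double bond. Barriers are heights above the reactant at its lowest located minimum; barriers are told in electronic energy, at B3LYP-D3(BJ)/def2-SVP; nothing was optimised in a solvent model: the gas-phase geometries are kept, and the energy in such a model is computed on them as they are. In the gas phase this step's barrier is 12.8 kcal/mol; in a conductor-like polarizable continuum model of acetonitrile it is 13.8 kcal/mol, and the shift is +1.0 kcal/mol. Across the 166 steps counted in this class, eight of ten shifts lie from +0.8 kcal/mol to +1.5 kcal/mol, around a median of +1.2 kcal/mol; this step is one of the counted; it lies within that span. As for a further step of this class, add 1.2 kcal/mol to the value in the gas phase, and the result estimates that step's barrier in the conductor-like model of acetonitrile, the margin being 0.4 kcal/mol, the farthest that the span runs from its median; the margin is on the shift alone, not on how true the continuum model is. Taking this step as the case, 12.8 kcal/mol plus 1.2 kcal/mol is 14.0 kcal/mol; the calculation in the conductor-like model of acetonitrile gives 13.8 kcal/mol, a distance of 0.2 kcal/mol, inside the margin; the barrier in the gas phase, left as it is, lies 1.0 kcal/mol from the value computed in the conductor-like model of acetonitrile.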